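From the drawn reaction `c12cc(NS(c3n4c(n[c:8]3[Cl:6])scc4)(=O)=O)ccc2C(C/C1=N\NC1NCCN=1)(C)C.C1CCC[NH:1]1>>CC1(C)C/C(c2cc(NS(=O)(c3[c:8]([NH+:1]4CCCC4)nc4n3ccs4)=O)ccc21)=N\NC1=NCCN1.[Cl-:6]` the forecaster reasoned that charge would set the cost: two neutral partners should give an ammonium centre and a chloride ion, with no proton lost. The change drawn is an attack of a neutral amine at a heteroaryl carbon that bears chlorine. The substrate carries chlorine on C8, a carbon of the five-membered ring that holds two nitrogen atoms, and the sulfonamide sulfur stands on the neighbouring ring carbon. The pyrrolidine offers N1, a ring nitrogen with one hydrogen. In the product N1 is bonded to C8 and keeps that hydrogen, and chlorine has left as chloride. C8-N1 forms and C8-Cl6 breaks.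

The forecaster argued that this charge separation would be costly in the gas phase. It judged the five-membered ring to be a poor acceptor, and it expected only moderate activation from the sulfonyl group and the adjacent ring nitrogen. The forecaster concluded that a stable addition intermediate would be unlikely, and it expected a single displacement with one transition state. That transition state should be fairly late, with N1 substantially bonded to C8 and the carbon-chlorine bond clearly stretched. The forecaster reasoned that chloride would have to begin departing at that point. It expected C8-N1 to be a little longer than a formed bond to a cationic nitrogen. C8-Cl6 should lie well beyond its normal length. The forecaster reasoned that the barrier would combine an electronic cost with the free-energy price of bringing two molecules together at standard pressure.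

A neural network potential named OrbMol v2 produced the geometries and energies. The scale is gas-phase free energy (low modes after Grimme, 1 atm and 298 K), from the separate molecules. How high is the step? The computation gives a 28.1 kcal/mol barrier. The blind guess of 42.0 kcal/mol for the barrier came out 13.9 kcal/mol too high. A single starting conformer lies behind the barrier.

GFN2-xTB yielded the Wiberg bond orders and the charges. How far have the two changing bonds come at the saddle point? The computed structure has a bond order of 0.42 for C8-N1 in the transition state and a bond order of 0.87 for C8-Cl6. Turning to the new bond between nitrogen and carbon, the calculation places C8-N1 at 1.44 Å in the path's last minimum and C8-N1 at 1.87 Å at the saddle point. The forecast of 1.65 Å for C8-N1 proved 0.22 Å too short. For the bond to chlorine, the computed values are C8-Cl6 at 1.71 Å at the path's start and C8-Cl6 at 1.83 Å in the transition state. The forecast of 2.20 Å for C8-Cl6 ended up 0.37 Å too long. The potential approximates ωB97M-V/def2-TZVPD. To match DFT on steps of this kind, the energy of the saddle point was lowered by three tenths of a kcal/mol.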